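Let us begin with what is drawn on the board, and take it slowly: `C[CH:1]1[C:7](=O)[CH2:9]1>>C[CH2:1][CH:9]=[C:7]=O`. On the left we have a three-membered ring made of C1, C7 and C9. C1 carries a methyl group and one hydrogen. C7 is the carbonyl carbon, with its oxygen and with no hydrogen of its own. C9 carries two hydrogens, and the one we follow is H9. C1 and C9 are bonded to each other, so H9 sits on the ring neighbour of the methyl-bearing carbon. On the right the ring is gone. We have an open chain: the methyl group, then C1 with the former H9 on it, then C9, then C7 with its oxygen, the last three atoms forming a ketene unit.

So we can count what has to happen. C1-C7 breaks. C9-H9 breaks. C1-H9 forms. C9-C7 gains double-bond character. Two bonds break and one forms, and H9 moves between two neighbouring ring carbons.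

What should all this do, judged from the drawing alone? The forecaster reasoned that the ring bond C1-C7 would break ahead of any motion of H9. It reasoned that a hydrogen on C9 would have no cause to leave while C9 remained a saturated ring carbon. Of the two bonds to H9, C9-H9 should lengthen before C1-H9 is appreciably formed. The forecaster argued that H9 would have to be loosened from C9 before C1 could reach it. The forecaster pictured C1 being turned toward H9 by the opening ring. The transition state should then come after the ring bond has largely broken and before H9 has completed its transfer. That would place it near the middle of the path. This separation of ring cleavage and hydrogen motion should give two stages through a single saddle point. The forecaster reasoned that the shift of H9 would still cost a barrier of its own. It guessed a figure for that height from the structures alone.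

Now we start at the reactant end and walk along the path with the calculation in hand. Unless something else is named, an energy here is an electronic energy at B3LYP-D3(BJ)/def2-SVP in the gas phase, and a barrier is counted from the minimum at the reactant end of the path. By bond order is meant the Wiberg bond order in the IAO basis, by charge the IAO charge.

Where does the transition state lie? The transition state lies at 23% of the stretch of the path in which the bonds change. The blind forecast that the transition state would be central holds: judged by how far the bond changes have come, the transition state is central.

Let us stop at that spot and look at the atoms. We want H9 between C9 and C1, and the ring bond C1-C7: 23% into the stretch of the path in which the bonds change, the electronic energy at B3LYP-D3(BJ)/def2-SVP in the gas phase stands at 55.8 kcal/mol above the minimum at the reactant end of the path; C1-H9 is 1.24 Å long (bond order 0.54), C9-H9 is 1.37 Å long (0.38), C1-C7 is 1.53 Å long (0.87). The ring bond is still mostly intact here, not largely broken as the forecaster had guessed.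

How high is this saddle point? Here the calculation finds a 55.8 kcal/mol barrier in electronic energy above the minimum at the reactant end of the path at B3LYP-D3(BJ)/def2-SVP in the gas phase. Beside it we write a 54.3 kcal/mol barrier in electronic energy above the minimum at the reactant end of the path at ωB97M-V/def2-TZVP//B3LYP-D3(BJ)/def2-SVP in the gas phase. On the height, the blind forecast of 40.0 kcal/mol for the barrier in electronic energy above the minimum at the reactant end of the path at B3LYP-D3(BJ)/def2-SVP in the gas phase came out 15.8 kcal/mol too low.

Do the bonds change together or one after the other? We take the two bonds to H9 and mark on the path where each stands at its midpoint. C9-H9 is half changed at 20% of the stretch of the path in which the bonds change, and C1-H9 is half changed at 21% of that stretch. The blind forecast that C9-H9 would change before C1-H9 along the path stays open: the calculation does not settle it.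

The ring bond goes on the board beside them. C1-C7 is half changed at 60% of the stretch of the path in which the bonds change. Along the path C9-H9 changes before C1-C7. Along the path C1-H9 changes before C1-C7. The blind forecast that C1-C7 would break before H9 moved does not hold.

We stand back now and take the shape of the whole path. The blind forecast that the path would run in two stages does not hold: along the path the bonds change in one stage.

Then we move along the path and come back to the same three bonds, C1-H9, C9-H9 and C1-C7: 76% into the stretch of the path in which the bonds change, the electronic energy at B3LYP-D3(BJ)/def2-SVP in the gas phase stands at 30.8 kcal/mol above the minimum at the reactant end of the path; C1-H9 is 1.10 Å long (bond order 0.92), C9-H9 is 2.11 Å long (0.01), C1-C7 is 1.89 Å long (0.32). At 76% of that stretch the path is not yet at its end: the energy there lies 49.2 kcal/mol above the minimum at the product end of the path. The step as a whole has a reaction energy in electronic energy between the minima at the two ends of the path at B3LYP-D3(BJ)/def2-SVP in the gas phase that comes to -18.4 kcal/mol.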